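`COC(=O)c1ccc([C@@:3]2(C)[CH:6]=[CH:2][O:5]2)cc1`

As drawn, C3 carries two groups besides its ring bonds: a methyl group and an aryl ring, and that aryl ring bears a methyl ester group para to C3. The ring neighbours of C3 are O5 and C6. C6 and C2 each carry one hydrogen atom, and O5 carries no substituent. The ester group is bonded to none of the four reacting atoms; the atoms of the benzene ring lie between it and C3.

The reactant, `COC(=O)c1ccc([C@@]2(C)C=CO2)cc1`, is a neutral molecule built round a four-membered ring of one oxygen atom and three carbon atoms, with one double bond in that ring. With its labels it reads `COC(=O)c1ccc([C@@:3]2(C)[CH:6]=[CH:2][O:5]2)cc1`. Here C3 is the saturated ring carbon and a stereogenic centre, C6 and C2 are the two doubly bonded ring carbons, and O5 joins C2 to C3.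

The whole change is written `COC(=O)c1ccc([C@@:3]2(C)[CH:6]=[CH:2][O:5]2)cc1>>COC(=O)c1ccc(/[C:3](C)=[CH:6]\[CH:2]=[O:5])cc1`. O5-C3 breaks, and the ring opens. C6-C3 rises to a double bond. C2-C6 drops to a single bond. O5-C2 rises to a double bond.

The product, `COC(=O)c1ccc(/[C:3](C)=[CH:6]\[CH:2]=[O:5])cc1`, is an open-chain unsaturated aldehyde. C2 and O5 now form the aldehyde group, and C2 keeps its hydrogen atom. C6 also keeps its hydrogen atom and links the aldehyde carbon to C3. The methyl group and the aryl ring both remain on C3, which is now a doubly bonded carbon. The stereogenic centre of the reactant is gone, and a stereogenic double bond stands in its place, drawn with the aryl ring and C2 on the same side of it. The ester group remains on the aryl ring, para to C3. Reactant and product are isomers.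

As drawn, this reaction is a four-electron ring opening of a 2H-oxete; a card of that class is counted over 30 such reactions that we have computed ourselves, each with a path that joins its two ends; all of them are computed here along the path that forms the new stereogenic double bond in the (Z) form, and have an aryl or hetaryl group as their varied group; of this reaction the same holds, and the card was counted without it. The level is ωB97M-V/def2-TZVP//B3LYP-D3(BJ)/def2-SVP in the gas phase, the energies are electronic, and a barrier counts from the minimum at the reactant end of the path. Eight of ten barriers of the card lie between 26.4 kcal/mol and 31.3 kcal/mol; the median, 29.4 kcal/mol, is the estimate for this reaction. How far such an estimate carries, the members show: left out in turn and given the median of the others, they are missed by 1.8 kcal/mol on the mean; for 53% of them the estimate lies within two kcal/mol. For this reaction the calculation gives a barrier of 26.6 kcal/mol. Against the card's middle eight tenths this barrier lies inside the span. At 2.8 kcal/mol too high, the estimate's miss is larger than the card's mean error of 1.8 kcal/mol. At the saddle point, for O5-C3 the card's middle eight tenths run from 2.04 Å to 2.08 Å; the median of all, 2.06 Å, is the estimate; the calculated length, 2.07 Å, lies 0.01 Å from it. The saddle point is central, judged by how far the bond changes have come.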